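`COC(=O)[C:7](C(C)=O)=[N+:4]=[N-:5].C/[CH:8]=[CH:6]\CC#N`

What is the barrier of the step below, and how does its number depend on the starting point and the level of theory?

C7 of the diazo compound `COC(=O)[C:7](C(C)=O)=[N+:4]=[N-:5]` carries an ester group and an acetyl group and is bonded to N4, and N5 is the terminal nitrogen. The alkene `C/[CH:8]=[CH:6]\CC#N` carries a methyl group on C8 and a cyanomethyl group on C6, drawn cis, with a methylene between C6 and the cyano group. The step as drawn is `COC(=O)[C:7](C(C)=O)=[N+:4]=[N-:5].C/[CH:8]=[CH:6]\CC#N>>COC(=O)[C@@:7]1(C(C)=O)[N:4]=[N:5][C@H:6](CC#N)[C@@H:8]1C`.

The step drawn here, read from left to right, is a 1,3-dipolar cycloaddition of a diazo compound to an alkene.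

C7-C8 forms and N5-C6 forms, so a ring of five atoms closes. C7-N4 drops to a single bond. C8-C6 drops to a single bond.

The forecaster reasoned that the ester and acetyl groups leave the dipole stabilized and poor in electrons at carbon. It expected the alkene to be only weakly activated, with the cyano group insulated by the methylene. The forecaster judged the orbital matching to be mediocre. The forecaster thought the cis substituents would hamper both ends of the forming ring. From the structures one would expect a barrier above that of a simple diazo compound and a terminal alkene. The forecaster reasoned that two sigma bonds replacing two pi bonds should pay off. It expected a cost from the lost conjugation between the diazo group and the two carbonyls. It also expected a cost from the new quaternary centre at C7. The forecaster expected a reaction clearly downhill and short of extreme.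

The setting, unless another is named: electronic energy, ωB97M-V/def2-TZVP//B3LYP-D3(BJ)/def2-SVP, the gas phase, with a barrier measured from the separated molecules. The saddle point stands at a 23.0 kcal/mol barrier at ωB97M-V/def2-TZVP//B3LYP-D3(BJ)/def2-SVP in the gas phase, in electronic energy, above the separated molecules. The blind forecast of 22.0 kcal/mol for the barrier in electronic energy above the separated molecules at ωB97M-V/def2-TZVP//B3LYP-D3(BJ)/def2-SVP in the gas phase lies 1.0 kcal/mol under the calculated value and counts as a hit.

The two partners also form a complex, and that complex offers a second zero. Counted from the complex of the two partners the barrier in electronic energy at B3LYP-D3(BJ)/def2-SVP in the gas phase is 8.5 kcal/mol higher than counted from the separated molecules. The depth of the complex is no sharp number here: in a double-zeta basis close partners borrow each other's basis functions, and that lowers both the complex and the transition state by a few kcal/mol against the separated molecules. The corresponding number in the main setting is a 29.0 kcal/mol barrier at ωB97M-V/def2-TZVP//B3LYP-D3(BJ)/def2-SVP in the gas phase, in electronic energy, above the complex of the two partners.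

The next question is the level of theory. Level after level on the same structures (the saddle point and the minima on both sides, from B3LYP-D3(BJ)/def2-SVP), the barrier in electronic energy above the separated molecules in the gas phase reads 17.2 kcal/mol at B3LYP-D3(BJ)/def2-SVP, 15.8 kcal/mol at B3LYP-D3(BJ)/6-31G(d), 21.6 kcal/mol at M06-2X/6-311+G(d,p), 21.0 kcal/mol at ωB97X-D/def2-SVP and 23.0 kcal/mol at ωB97M-V/def2-TZVP. Taken one at a time, going from B3LYP-D3(BJ)/def2-SVP to B3LYP-D3(BJ)/6-31G(d)//B3LYP-D3(BJ)/def2-SVP, in electronic energy in the gas phase, lowers the barrier, counted from the separated molecules, by 1.4 kcal/mol. In the second case, going from B3LYP-D3(BJ)/def2-SVP to M06-2X/6-311+G(d,p)//B3LYP-D3(BJ)/def2-SVP, in electronic energy in the gas phase, raises the barrier, counted from the separated molecules, by 4.4 kcal/mol. In the third, going from B3LYP-D3(BJ)/def2-SVP to ωB97X-D/def2-SVP//B3LYP-D3(BJ)/def2-SVP, in electronic energy in the gas phase, raises the barrier, counted from the separated molecules, by 3.8 kcal/mol.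

The step ends at a -25.1 kcal/mol reaction energy at ωB97M-V/def2-TZVP//B3LYP-D3(BJ)/def2-SVP in the gas phase, in electronic energy, between the separate, relaxed molecules of the two sides. The blind forecast of -25.0 kcal/mol for the reaction energy in electronic energy between the separate, relaxed molecules of the two sides at ωB97M-V/def2-TZVP//B3LYP-D3(BJ)/def2-SVP in the gas phase lies 0.1 kcal/mol over the calculated value and counts as a hit. The path closes with a -17.0 kcal/mol reaction energy at ωB97M-V/def2-TZVP//B3LYP-D3(BJ)/def2-SVP in the gas phase, in electronic energy, between the minima at the two ends of the path. Its companion figure is a -10.1 kcal/mol reaction energy at B3LYP-D3(BJ)/def2-SVP in the gas phase, in electronic energy, between the minima at the two ends of the path.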